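`[N-:1]=[N+:2]=[O:9].CCOC(=O)C[C:3]#[CH:5]`

On the alkyne, C5 is the terminal carbon and carries a hydrogen, while C3 carries a methylene group that leads straight to the carbonyl of an ethyl ester. On the other partner, N1 and O9 are the two ends of a three-atom chain with N2 in the middle, and nothing else is attached to any of the three. The reaction as drawn is `[N-:1]=[N+:2]=[O:9].CCOC(=O)C[C:3]#[CH:5]>>CCOC(=O)C[c:3]1[n:1][n:2][o:9][cH:5]1`. The step drawn here, read from left to right, is a 1,3-dipolar cycloaddition of nitrous oxide to an alkyne.

The left side holds two separate molecules. Nitrous oxide, `[N-:1]=[N+:2]=[O:9]`, is drawn with a negative charge on N1, a positive charge on N2, and a double bond from N2 to each end. The alkyne is `[CH:5]#[C:3]CC(=O)OCC`. The right side holds one neutral molecule, `CCOC(=O)C[c:3]1[cH:5][o:9][n:2][n:1]1`, a five-membered ring of two carbons, two nitrogens and one oxygen, with the ester chain attached. Two bonds are new. N1-C3 forms, joining the nitrogen end to the carbon that bears the chain. O9-C5 forms, joining the oxygen end to the carbon that bears the hydrogen. The charges drawn on N1 and N2 are gone from the product, and so are the triple bond of the alkyne and the N2-O9 double bond of the nitrous oxide as written.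

Each reaction energy is taken between the separate, relaxed molecules of the two sides; one set of geometries, optimised at B3LYP-D3(BJ)/def2-SVP, serves both levels; all energies are electronic energies in the gas phase. This step's reaction energy reads -44.9 kcal/mol at M06-2X/def2-TZVP and -47.8 kcal/mol at ωB97M-V/def2-TZVP: the reaction energy shifts by -2.9 kcal/mol. Among the 119 steps counted for this class, the shift has its median at -3.3 kcal/mol; -3.9 kcal/mol to -3.0 kcal/mol holds eight of ten; among those counted, this step lies over that span. Given a further step of the class, the estimate of the reaction energy at ωB97M-V/def2-TZVP is the value at M06-2X/def2-TZVP less 3.3 kcal/mol, with a margin of 0.6 kcal/mol, as far as that span reaches from the median; that margin is on the change of level alone. Applied to this step, the rule turns -44.9 kcal/mol into -48.2 kcal/mol (less 3.3 kcal/mol); the value computed at ωB97M-V/def2-TZVP is -47.8 kcal/mol; the two values lie 0.4 kcal/mol apart, inside the margin; if the 3.3 kcal/mol is left out, the gap comes to 2.9 kcal/mol; since the margin is the span's longer side, a step beyond the end nearer the median can still lie inside it.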